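Which groups sit on the reacting atoms? The reaction as drawn is `c1cc(/[N:9]=[CH:4]/[CH:2]=[N+:5]=[N-:7])co1>>c1cc(-[n:9]2[n:7][n:5][cH:2][cH:4]2)co1`.

The step drawn here, read from left to right, is a ring closure of an alpha-diazoimine to a 1,2,3-triazole.

What does the left side hold? N9 is the imine nitrogen and carries the furan ring, attached through a ring carbon one atom removed from the ring oxygen. N9 is double-bonded to C4. C4 and C2 each bear one hydrogen and are joined by a single bond. The diazo group stands at the far end of this open chain: C2 is double-bonded to N5, and N5 to the terminal N7. N5 bears a formal positive charge and N7 a formal negative one.

What does the right side hold? The product has a five-membered ring of three nitrogens and two carbons, with the furan ring on one of the nitrogens. No atom in it bears a formal charge.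

Which bond is new? N9-N7 forms, joining the imine nitrogen to the terminal nitrogen of the diazo group.

Which bonds are gone? The drawing shows no connection between two atoms broken. With the product's ring drawn in localised single and double bonds, N9-C4 and C2-N5 drop to single bonds and C4-C2 rises to a double bond.

Each reaction energy is the difference between the minima at the two ends of the path: what the product side has, less what the reactant side has; energies, geometries and harmonic frequencies alike come from B3LYP-D3(BJ)/def2-SVP, gas phase; the class is one in which one molecule becomes another.

This step's reaction energy is -16.7 kcal/mol in electronic energy and -14.5 kcal/mol with zero-point energy: a correction of +2.2 kcal/mol.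

Every vibration keeps some energy even at absolute zero, its zero-point energy; the number of molecules stays the same, so no free motion is traded for vibration: the correction comes from vibrations that have grown stiffer or softer.

Class aside, over 550 computed steps in which one molecule becomes another, none larger than 23 non-hydrogen atoms, around a median of +0.3 kcal/mol, four in five of the corrections lie from -1.0 kcal/mol to +2.1 kcal/mol; where no class is known, nothing is added to the electronic reaction energy; keep a margin of 1.8 kcal/mol.

Counting this class alone, 38 steps give a median correction of +2.0 kcal/mol, four in five between +2.0 kcal/mol and +2.2 kcal/mol; this step lies at the upper end of that range.

On a further step of the class the estimate of the reaction energy with zero-point energy is its electronic reaction energy plus 2.0 kcal/mol, give or take 0.2 kcal/mol (how far that range reaches from its median); the margins told here describe the correction's spread, not the reaction energy's accuracy.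

Worked on this step, the rule by the count of molecules keeps -16.7 kcal/mol; computed: -14.5 kcal/mol; 2.2 kcal/mol apart, outside the count's margin of 1.8 kcal/mol.

With the class's median instead, -16.7 kcal/mol plus 2.0 kcal/mol makes -14.7 kcal/mol, 0.2 kcal/mol away from the computed -14.5 kcal/mol, inside the class's margin of 0.2 kcal/mol; the nearer estimate is the class's.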